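`CC(C)(c1cccc(Cl)c1)[C:9]#[CH:2].C[S:5][OH:6]>>CC(C)(c1cccc(Cl)c1)/[CH:9]=[CH:2]/[S@:5](C)=[O:6]`

`CC(C)(C(F)(F)F)[C:9]#[CH:2].C[S:5][OH:6]>>CC(C)(C(F)(F)F)/[CH:9]=[CH:2]/[S@:5](C)=[O:6]`

The two reactions drawn here belong to one class: read from left to right, each is a syn addition of a sulfenic acid to an alkyne over five centres, giving the vinyl sulfoxide.

Same in both: the sulfenic acid, with a methyl group and O6 on S5 and H6 on O6. Also the same is the core of the alkyne, a terminal triple bond in which C2 carries a hydrogen and C9 is bonded to a quaternary carbon with two methyl groups on it. The bond changes are shared too: C9-H6 and C2-S5 form, O6-H6 breaks. C9-C2 is drawn triple in the alkyne and double in the product.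

The one thing that differs is the remaining substituent on that quaternary carbon. In the 3-chlorophenyl member it is a benzene ring with chlorine meta to the point of attachment. In the trifluoromethyl member it is a carbon bearing three fluorines. Note the position: the quaternary carbon is no reacting atom, it is the neighbour of C9, and the changed group hangs on it, one atom further off. Neither the ring nor the fluorines touch a bond that forms or breaks.

Products: vinyl sulfoxides. S5 carries the methyl group, O6 drawn double, and C2. Across the alkene, S5 on C2 and the quaternary carbon on C9 are drawn trans, with the former H6 on C9. Sulfur is drawn as a stereocentre.

A barrier means, for both members, the height above the separated molecules; a gap is called only where it is larger than 1.0 kcal/mol; each structure is the one optimised in the gas phase, with the solvent model added by a single-point calculation; electronic energy and the level B3LYP-D3(BJ)/def2-SVP apply to every barrier here.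

In the gas phase, the 3-chlorophenyl member has a barrier of 8.5 kcal/mol and the trifluoromethyl member one of 7.3 kcal/mol; the trifluoromethyl member's is the lower by 1.2 kcal/mol.

The barriers in a conductor-like polarizable continuum model of toluene are 10.1 kcal/mol for the 3-chlorophenyl member and 8.9 kcal/mol for the trifluoromethyl member, a gap of 1.2 kcal/mol with the trifluoromethyl member as the lower.

The barriers move by +1.6 kcal/mol for the 3-chlorophenyl member and by +1.6 kcal/mol for the trifluoromethyl member between the gas phase and the conductor-like model of toluene: taken as the trifluoromethyl member's barrier less the 3-chlorophenyl member's, the gap is -1.2 kcal/mol before the change and after, the same to the tenth.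

Over 212 counted pairs, made of 169 reactions of this class, barriers move by 1.7 kcal/mol in the median, gaps by 0.2 kcal/mol, each taken without its sign; in eight of ten pairs the gap moves by 0.4 kcal/mol at most; counted over the 99 pairs whose gap is called in the gas phase: the same order in the conductor-like model of toluene in 94, the other order in none, too close to call in 5; this pair is one of those counted.

Should a further pair of this class come up, the gap in the gas phase stands for the gap in the conductor-like model of toluene, give or take 0.4 kcal/mol in eight cases of ten; the barriers themselves move at least twice as far: 1.7 kcal/mol in the median against 0.2 kcal/mol; none of these numbers says how accurate the continuum model is.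

Worked on this pair: a move of 0.0 kcal/mol, within the allowance of 0.4 kcal/mol; the trifluoromethyl member has the lower barrier in the gas phase and in the conductor-like model of toluene alike: the order holds.

How often such an estimate holds was counted on some computed cases of the class; for further cases it may hold less often.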